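`CC(C)O[C:7](/[CH:1]=[N:3]/C)=[N+:2]=[N-:4]`

An isopropoxy group sits on C7 and a methyl group on N3 in the step as drawn: `CC(C)O[C:7](/[CH:1]=[N:3]/C)=[N+:2]=[N-:4]>>CC(C)O[c:7]1[cH:1][n:3](C)[n:4][n:2]1`.

The step drawn here, read from left to right, is a ring closure of an alpha-diazoimine to a 1,2,3-triazole.

What stands on the left? One open-chain molecule, `C/[N:3]=[CH:1]/[C:7](=[N+:2]=[N-:4])OC(C)C`. C7 is the diazo carbon. C1 is the imine carbon and carries one hydrogen, and N3 is the imine nitrogen. The diazo group runs from C7 through N2, which has a positive formal charge, to N4, which has a negative one. N4 carries no substituent.

What stands on the right? Again one molecule, `CC(C)Oc1cn(C)nn1`. It has a five-membered ring of three nitrogens and two carbons, and it has no formal charges.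

Which bond is new on the product side? N3-N4 forms: the imine nitrogen joins the end nitrogen of the diazo group, so the open chain closes to the ring. The new bond links the nitrogen that bears the methyl group to a nitrogen with no substituent.

Which bonds are gone? None is lost outright. Written with localised bonds, the ring shows a change of order instead: N3-C1 and C7-N2 each drop to a single bond, and C1-C7 rises to a double bond.

The level is B3LYP-D3(BJ)/def2-SVP in the gas phase, for geometries and harmonic frequencies too; a reaction energy here is the product side's energy less the reactant side's, taken between the reactant and the product, each at its lowest located minimum; throughout this class one molecule becomes another; free energies are for ideal gases at 298.15 K, each species at 1 atm.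

This step's reaction energy: -31.9 kcal/mol in electronic energy, -28.0 kcal/mol in free energy; the correction is +3.9 kcal/mol.

Zero-point energy and thermal enthalpy give +1.7 kcal/mol of the correction, the entropy term +2.2 kcal/mol.

Across all classes, over 14,077 computed steps in which one molecule becomes another (none larger than 26 non-hydrogen atoms), the middle one of the corrections is 0.0 kcal/mol; four in five stay between -1.7 kcal/mol and +2.8 kcal/mol; a step of an unknown class can go by its electronic reaction energy alone, give or take 2.8 kcal/mol.

Set apart as this class, 92 counted steps show a median correction of +3.1 kcal/mol, with +2.3 kcal/mol to +3.7 kcal/mol for four in five; this step's own correction lies over that range.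

The class's rule gives a further step's reaction energy in free energy as its electronic reaction energy plus 3.1 kcal/mol, give or take 0.8 kcal/mol, that range's farthest reach from its median; what the margin covers is the correction's spread, not the error of a reaction energy.

On this step the coarser rule adds nothing: -31.9 kcal/mol against -28.0 kcal/mol computed, 3.9 kcal/mol apart, outside the coarser rule's margin of 2.8 kcal/mol.

With the class known, -31.9 kcal/mol plus 3.1 kcal/mol comes to -28.8 kcal/mol, which leaves 0.8 kcal/mol to the computed -28.0 kcal/mol, inside the class's margin of 0.8 kcal/mol; on this step the class's rule is the closer of the two; a step beyond the end of the class's range that lies nearer the median can still lie inside the class's margin, which is that range's longer side.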